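Let us begin with what the two paths have in common: the same two molecules on the board. One partner is `C/[N+:8]([CH2-:5])=[CH:3]\C`. In it, N8 carries a formal positive charge and is double-bonded to C3, a carbon that bears a methyl group. C5 is a methylene end with a formal negative charge, joined to N8. The other partner is `CS[C:7]#[C:2]C`, with a triple bond between C2 and C7. C2 bears a methyl group and C7 a methylthio group.

Whichever way the two meet, C3 and C5 each bond to one carbon of that triple bond, and a ring of five atoms closes: C3, N8, C5 and the two former triple-bond carbons. In the drawn products, C3-N8 drops to a single bond, and the bond between C2 and C7 is drawn as a double bond in the ring.

The fork lies in which end meets which. One way is drawn as `C/[N+:8]([CH2-:5])=[CH:3]\C.CS[C:7]#[C:2]C>>CS[C:7]1=[C:2](C)[CH2:5][N:8](C)[C@H:3]1C`. Here C3-C7 and C5-C2 form, which puts the methylthio-bearing carbon on the methyl-bearing C3. This is the methylthio-bearing carbon at substituted carbon path. The other way is drawn as `C/[N+:8]([CH2-:5])=[CH:3]\C.CS[C:7]#[C:2]C>>CS[C:7]1=[C:2](C)[C@@H:3](C)[N:8](C)[CH2:5]1`. Here C3-C2 and C5-C7 form, which puts the methylthio-bearing carbon on the methylene carbon C5. This is the methylthio-bearing carbon at unsubstituted carbon path.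

So we have questions for the board. How far have the new bonds come at each transition state? Does one bond of a pair run ahead of the other? What barrier does each path have?

We need a yardstick for the bonds: by bond order is meant the Wiberg bond order in the IAO basis, at B3LYP-D3(BJ)/def2-SVP. We take the methylthio-bearing carbon at substituted carbon path and stop at its saddle point. There, C3-C7 has covered 11% of the way to its product bond order at the transition state of the methylthio-bearing carbon at substituted carbon path, and C5-C2 has covered 15% of the way to its product bond order. Now we turn to the methylthio-bearing carbon at unsubstituted carbon path and its saddle point. There, C3-C2 has covered 15% of the way to its product bond order at the transition state of the methylthio-bearing carbon at unsubstituted carbon path, and C5-C7 has covered 13% of the way to its product bond order.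

What barrier goes with each of these structures? We fix our terms for the energies: the level is ωB97M-V/def2-TZVP//B3LYP-D3(BJ)/def2-SVP in the gas phase and the energies are given in electronic energy, unless something else is named; a barrier is counted from the separated molecules. In the calculation, the barrier in electronic energy above the separated molecules at ωB97M-V/def2-TZVP//B3LYP-D3(BJ)/def2-SVP in the gas phase on the methylthio-bearing carbon at substituted carbon path, -3.5 kcal/mol, and that on the methylthio-bearing carbon at unsubstituted carbon path, -3.2 kcal/mol, are about the same. Side by side, the barrier in electronic energy above the separated molecules at ωB97M-V/def2-TZVP//B3LYP-D3(BJ)/def2-SVP in the gas phase of the methylthio-bearing carbon at unsubstituted carbon path and that of the methylthio-bearing carbon at substituted carbon path lie 0.3 kcal/mol apart, which counts as about the same. For the verdict, the methylthio-bearing carbon at substituted carbon path and the methylthio-bearing carbon at unsubstituted carbon path lie too close to name a winner.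

What about the two saddle points themselves? We ask where they stand along the reaction: the transition state is early in both paths. Averaged over the new bonds, the mean share of their change in bond order that the two forming bonds have made at the transition state of the methylthio-bearing carbon at substituted carbon path, 13%, and that at the transition state of the methylthio-bearing carbon at unsubstituted carbon path, 14%, are about the same.

Next we look inside each pair. C5-C2 and C3-C7 are about equally far along at the transition state of the methylthio-bearing carbon at substituted carbon path, and at the transition state of the methylthio-bearing carbon at unsubstituted carbon path, C3-C2 and C5-C7 are about equally far along. The synchronicity comes next: the synchronicity at the transition state of the methylthio-bearing carbon at unsubstituted carbon path, 0.95, is larger than that at the transition state of the methylthio-bearing carbon at substituted carbon path, 0.85.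

And the two rings at the end of the paths? The reaction energy in electronic energy between the separate, relaxed molecules of the two sides at ωB97M-V/def2-TZVP//B3LYP-D3(BJ)/def2-SVP in the gas phase on the methylthio-bearing carbon at substituted carbon path, -91.9 kcal/mol, and that on the methylthio-bearing carbon at unsubstituted carbon path, -91.9 kcal/mol, are about the same.

One more look at the barriers, at the level that supplied the geometries: the barrier in electronic energy above the separated molecules at B3LYP-D3(BJ)/def2-SVP in the gas phase on the methylthio-bearing carbon at substituted carbon path, -5.9 kcal/mol, and that on the methylthio-bearing carbon at unsubstituted carbon path, -5.6 kcal/mol, are about the same.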